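Which groups sit on the reacting atoms in `[CH:4]#[N+:6][CH2-:8].CCN(C)[C:1]#[N:2]>>CCN(C)[C:1]1=[N:2][CH2:8][N:6]=[CH:4]1`?

The step drawn here, read from left to right, is a 1,3-dipolar cycloaddition of a nitrile ylide to a cyano group.

On the left stand two molecules. In the nitrile ylide `[CH:4]#[N+:6][CH2-:8]`, C4 carries one hydrogen, N6 carries the formal positive charge, and C8 carries two hydrogens and the formal negative charge. In the cyano compound `CCN(C)[C:1]#[N:2]`, C1 carries an amino nitrogen with one ethyl and one methyl group, and N2 is the terminal nitrogen.

What stands on the right? The single product `CCN(C)C1=NCN=C1` is a five-membered ring of three carbons and two nitrogens, and it bears no formal charges.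

Which bonds are new? Two bonds form: C4-C1 joins one end of the ylide to the carbon of the cyano group, and C8-N2 joins the other end to the cyano nitrogen.

Which bonds are gone? The triple bond C1-N2 is a double bond in the product. The ylide's own triple bond is also drawn double there.

Throughout this class two molecules become one; for both reaction energies the reactant side's energy is taken off the product side's: a difference between the separate, relaxed molecules of the two sides; a single level serves throughout, B3LYP-D3(BJ)/def2-SVP in the gas phase, for geometries and harmonic frequencies too.

This step's reaction energy: -70.0 kcal/mol in electronic energy, -63.9 kcal/mol with zero-point energy; the correction is +6.1 kcal/mol.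

Every vibration keeps some energy even at absolute zero, its zero-point energy, and the correction is the change of that energy; one molecule made from two has more vibrations than the two had together.

Class aside, over 30,156 computed steps in which two molecules become one, none larger than 28 non-hydrogen atoms, the corrections have +4.5 kcal/mol as their median, and four in five of them lie from +3.4 kcal/mol to +5.6 kcal/mol; where no class is known, the rule by the count of molecules serves: add 4.5 kcal/mol to the electronic reaction energy and keep a margin of 1.1 kcal/mol. That count is mostly of cycloadditions, though, and a whole class of any kind can lie outside its margin.

The 54 steps counted for this class have their median correction at +5.3 kcal/mol, and four in five of the corrections lie between +5.0 kcal/mol and +5.9 kcal/mol; this step lies over that range.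

With the class known, add 5.3 kcal/mol to a further step's electronic reaction energy to get the one with zero-point energy, with a margin of 0.6 kcal/mol, and at least four in five of the counted corrections lie that near the median; it is the correction's spread that the margin measures: how accurate the reaction energy is at this level is another matter.

On this step, by the count of molecules alone, -70.0 kcal/mol plus 4.5 kcal/mol gives -65.5 kcal/mol, which lies 1.6 kcal/mol from the computed -63.9 kcal/mol: outside the count's margin of 1.1 kcal/mol.

The class's rule, worked likewise: -70.0 kcal/mol plus 5.3 kcal/mol gives -64.7 kcal/mol, and that lies 0.8 kcal/mol from the computed -63.9 kcal/mol, outside the class's margin of 0.6 kcal/mol; on this step the class's rule is the closer of the two.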